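The structure to consider is this: `N1(c2c(c[c:1]([c:5](-[c:6]3[cH:2]cc(c[c:7]3[O:4]C(F)(F)F)/C=C/C(=O)O)[cH:8]2)[CH3:9])C(C)(C)CC1=O)CC`. Begin at the ethyl group on the ring nitrogen. That nitrogen also carries the lactam carbonyl, and the lactam ring continues through a methylene group to a carbon bearing a pair of methyl groups. This carbon is attached to the benzene ring fused to the lactam. Walking round that benzene ring from the ring fusion, we pass an aromatic hydrogen and reach C1, then C5, then C8, which stands beside the fusion carbon bearing the nitrogen. C5 is bonded to C6 of a second benzene ring, which carries a trifluoromethoxy group and, opposite C6, a propenoic acid chain.

Energies and geometries are those of OrbMol v2, a neural network potential. The moving part is the bond C5-C6, which joins the aromatic rings, while the lactam and the acid chain lie away from it. The step is the passage of two joined aromatic rings through one plane. The ring atoms flanking this bond are the ones to inspect. Next to the axis, C8 bears a hydrogen, C1 bears a methyl group, C2 bears a hydrogen and C7 bears an ether oxygen. Going through the plane brings C1 past C2 and C8 past C7. Only this passage was computed, not the one that brings C1 past C7.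

The drawing leaves several questions open. How far does the twist between the rings travel? How tight do the contacts become during the passage? Do the bond C5-C6 and the angle at C6 give way? How tall is the barrier, and does the end return to the level of the start?

The shape comes first. The twist of one ring against the other reads 3° at the saddle point, against about 60° at the start and about 75° at the end. The torsion C1-C5-C6-C7 measures 176° in the transition state. The contacts follow. Where C1 passes C2, H9···H2 closes to 1.90 Å in the transition structure. At the transition state, where C8 meets C7, H8···O4 is down to 1.99 Å. The framework at the axis completes the picture. C5-C6 runs from 1.49 Å through 1.51 Å at the saddle point to 1.49 Å. The angle C5-C6-C7 passes from 122° at the start to 126° at the saddle and to 122° at the end.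

The energies come last. Barriers count from the first minimum, in gas-phase electronic energy. The passage through the saddle point carries a 13.3 kcal/mol barrier. One starting conformer lies behind the barrier. The end lies at 0.0 kcal/mol against the start, which counts as level. The potential approximates ωB97M-V with def2-TZVPD.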